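The groups at the reacting atoms can be read directly from the drawing of the step, `Fc1ccc([N:8]=[N+:4]=[N-:7])cc1.C[C:3](C)=[CH2:9]>>C[C:3]1(C)[N:7]=[N:4][N:8](c2ccc(F)cc2)[CH2:9]1`. On the azide `[N-:7]=[N+:4]=[N:8]c1ccc(F)cc1`, N8 bears a phenyl ring with a fluorine para to it, while N4 and N7 carry no further group. On the alkene `[CH2:9]=[C:3](C)C`, C3 bears two methyl groups and C9 is a methylene end with its two hydrogens.

The step drawn here, read from left to right, is a 1,3-dipolar cycloaddition of an azide to an alkene.

The azide brings a chain of three nitrogens: N8 at the aryl end, N4 in the middle and N7 at the free terminus. As drawn, N4 has a formal positive charge and N7 a formal negative charge. The alkene brings C3 and C9, joined by a double bond. Two new bonds are needed to link the partners, and the drawing names them: N8-C9 forms and N7-C3 forms. The aryl-bearing nitrogen therefore ends up on the methylene end of the alkene, and the terminal nitrogen ends up on the carbon with the two methyl groups. Nothing in the drawing comes apart outright. C9-C3 drops to a single bond, and N8-N4 drops to a single bond. N7-N4 is drawn as a double bond on both sides of the arrow.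

The product `C[C:3]1(C)[CH2:9][N:8](c2ccc(F)cc2)[N:4]=[N:7]1` is a neutral molecule with a five-membered ring of three nitrogens and two carbons, running C3, N7, N4, N8, C9 and back to C3. In it, C3 carries its two methyl groups along with N7 and C9, and so has no hydrogen. C9 is a ring methylene between C3 and N8. N8 keeps the fluorinated phenyl ring, which is drawn the same on both sides.

The drawing gives the two ends of the step. It carries no energy and no distance, and it leaves open how the two forming bonds stand between those ends. In the calculation a path was followed from the saddle point down to both ends. At the saddle point the reacting atoms C3, C9, N8, N4 and N7 form a ring of five atoms.

A bond's progress is the share made of its change in Wiberg bond order from end to end of the path; the energies, electronic, in the gas phase, at B3LYP-D3(BJ)/def2-SVP, count from the complex of the two partners. The barrier comes to 20.8 kcal/mol, the reaction energy to -23.0 kcal/mol. The saddle point has N8-C9 at 2.18 Å (bond order 0.32) and N7-C3 at 2.14 Å (bond order 0.34). 34%: so far, on the mean, the two forming bonds have come at the saddle point; over 434 steps of the class, computed alike, the median is 35%, and the middle eight tenths run from 26% to 39%: this step lies inside that span. Of these steps the half with a reaction energy of -21.0 kcal/mol or under has its saddle points at a median of 34%, the other half at 37%: in this class the bonds have come less far at the saddle points of the more downhill steps; this step is of the more downhill half. Three classes computed alike, in the order of their median reaction energies, each with that median and with the median of how far the bonds have come at its saddle points: 67 steps of the kind a diimide reduction of an alkyne: -89.5 kcal/mol, 15%; this step's own class, 434 steps: -21.0 kcal/mol, 35%; 408 steps of the kind a cheletropic loss of sulfur dioxide from a 3-sulfolene to a diene: +1.1 kcal/mol, 54%. In this step's class the bonds have come within 9 points of the class's median in eight of ten or more of the steps: so much to allow for on a next step of the class; less far the more downhill that next step is. At the more reliable ωB97M-V/def2-TZVP the median reaction energy for the cheletropic loss of sulfur dioxide from a 3-sulfolene to a diene would be about +14 kcal/mol in place of +1.1 kcal/mol.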